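Start with what sits where on the drawing. In `Cn1cc[n:6]c1` the reacting atom N6 is a ring nitrogen of an imidazole, and a methyl group sits on the other ring nitrogen. In `C1C[CH:5]([Cl:8])C1` the reacting carbon C5 carries Cl8 and one hydrogen. It belongs to a four-membered ring, with a ring methylene group on each side. The step as drawn is `Cn1cc[n:6]c1.C1C[CH:5]([Cl:8])C1>>Cn1cc[n+:6]([CH:5]2CCC2)c1.[Cl-:8]`. The step drawn here, read from left to right, is a Menshutkin-type alkylation of an azine or azole at nitrogen by an alkyl halide. N6-C5 forms and C5-Cl8 breaks. The drawn products are a positively charged ring and a chloride ion.

The forecaster reasoned that N6 would attack C5 from the side opposite Cl8. The forecaster argued that two neutral partners turning into ions would have a hard passage, even in a polar medium. The forecaster expected the secondary carbon to make the approach of N6 harder. A carbon in a four-membered ring should resist flattening at the transition state, the forecaster argued. The forecaster judged chloride a moderate leaving group. All of this should push the barrier up. The forecaster reasoned that with a neutral nucleophile and a halide leaving in a polar medium the transition state would be late, and that C5-Cl8 would loosen before N6-C5 tightened. The forecaster pictured a single passage over one saddle with no intermediate, a path in one stage.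

Now follow the path from the reactant end. Unless the sentence names something else, read every energy as electronic energy at B3LYP-D3(BJ)/ma-def2-SVP (with p functions on hydrogen) in a conductor-like polarizable continuum model of acetonitrile and every barrier as measured from the complex of the two partners; the geometries were optimised in that medium too. The bond orders are of Wiberg's kind, in the IAO basis. The atoms to watch are N6, C5 and Cl8: the point at 25% of the stretch of the path in which the bonds change has an electronic energy at B3LYP-D3(BJ)/ma-def2-SVP (with p functions on hydrogen) in a conductor-like polarizable continuum model of acetonitrile of 18.6 kcal/mol above the complex of the two partners, with 2.53 Å for N6-C5 (bond order 0.09), 2.26 Å for C5-Cl8 (0.61).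

Where does the transition state lie on this stretch? 42% of the stretch of the path in which the bonds change lies before the transition state. The blind forecast that the transition state would be late does not hold: early or late is judged here by the bond orders: on average the two forming and breaking bonds have come 42% of their way at the transition state (early under 40%, late over 60%), which makes it central; the place on the way, in per cent of the stretch, is a second measure.

How high is that transition state? The calculation finds a barrier that comes to 28.1 kcal/mol in electronic energy above the complex of the two partners at ωB97M-V/def2-TZVP//B3LYP-D3(BJ)/ma-def2-SVP (with p functions on hydrogen) in a conductor-like polarizable continuum model of acetonitrile. The path's own figure is a barrier that comes to 21.6 kcal/mol in electronic energy above the complex of the two partners at B3LYP-D3(BJ)/ma-def2-SVP (with p functions on hydrogen) in a conductor-like polarizable continuum model of acetonitrile. The blind forecast of 27.0 kcal/mol for the barrier in electronic energy above the complex of the two partners at B3LYP-D3(BJ)/ma-def2-SVP (with p functions on hydrogen) in a conductor-like polarizable continuum model of acetonitrile turned out 5.4 kcal/mol too high.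

Do the two bonds change together or one after the other? The blind forecast that C5-Cl8 would change before N6-C5 along the path holds: along the path C5-Cl8 changes before N6-C5. C5-Cl8 reaches half of its change at 36% of the stretch of the path in which the bonds change, and N6-C5 reaches half of its change at 62% of that stretch. On the shape of the path, the blind forecast that the path would run in one stage holds: the path has a single stage.

Beyond the transition state, look again at N6-C5 and C5-Cl8: the point at 76% of the stretch of the path in which the bonds change has an electronic energy at B3LYP-D3(BJ)/ma-def2-SVP (with p functions on hydrogen) in a conductor-like polarizable continuum model of acetonitrile of 8.3 kcal/mol above the complex of the two partners, with 1.91 Å for N6-C5 (bond order 0.65), 2.87 Å for C5-Cl8 (0.06). The point at 76% of that stretch is not the path's end: its energy stands 33.3 kcal/mol above the minimum at the product end of the path. The step has a -25.0 kcal/mol reaction energy in electronic energy between the minima at the two ends of the path at B3LYP-D3(BJ)/ma-def2-SVP (with p functions on hydrogen) in a conductor-like polarizable continuum model of acetonitrile. This step's reaction energy is better taken from ωB97M-V/def2-TZVP, which on the same geometries gives -17.3 kcal/mol.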